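`CC(C)/[CH:9]=[S+:7]/[O-:3].C[C:6](c1ccoc1)=[CH2:2]`

Five atoms form the ring in which the bonds change: C9, S7, O3, C6 and C2. Nothing about them is taken on trust here, and the drawing comes first: `CC(C)/[CH:9]=[S+:7]/[O-:3].C[C:6](c1ccoc1)=[CH2:2]>>CC(C)[C@@H:9]1[S:7][O:3][C@@:6](C)(c2ccoc2)[CH2:2]1`. As drawn, from left to right, this step is a 1,3-dipolar cycloaddition of a sulfine (a thiocarbonyl oxide) to an alkene.

What can the drawing itself vouch for? On the left, C9 carries an isopropyl group and one hydrogen and is doubly bonded to S7, which bears the formal positive charge. O3, bonded to S7, bears the formal negative charge. In the partner, C6 carries a methyl group and a furan ring and is doubly bonded to the methylene end C2. On the right, all these atoms stand in one molecule, and the ring is closed. Two bonds form, C9-C2 and O3-C6. C9-S7 drops to a single bond, and C2-C6 drops to a single bond. S7-O3 is drawn single on both sides, and the furan ring is drawn alike on both sides. In the product ring, C2 stands between C9 and C6, and C6 carries O3, its methyl group and the furan ring. C9 and C6 are drawn as stereocentres.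

Heights and timing lie beyond the drawing, and any number needs its terms stated first: barriers are counted from the complex of the two partners; unless something else is named they are given in electronic energy, in the gas phase, at B3LYP-D3(BJ)/def2-SVP. Bond orders are Wiberg bond orders in the IAO basis.

Do C9-C2 and O3-C6 change together, or one after the other? Along the path C9-C2 changes before O3-C6. Where does each of them reach its halfway mark? C9-C2 is half changed at 40% of the stretch of the path in which the bonds change, and O3-C6 is half changed at 66% of that stretch. Along the path the bonds change in one stage.

The transition state is endo, and its place needs checking. Where does it lie? The transition state lies at 36% of the stretch of the path in which the bonds change. How should that place be read? Judged by how far the bond changes have come, the transition state is early. Which of the two new bonds has come further there? At the transition state, O3-C6 is less advanced than C9-C2. What do the distances at C9-C2 and O3-C6 say at that saddle point, and what does the energy say? 36% into the stretch of the path in which the bonds change, the electronic energy at B3LYP-D3(BJ)/def2-SVP in the gas phase stands at 17.2 kcal/mol above the complex of the two partners; C9-C2 is 2.12 Å long (bond order 0.43), O3-C6 is 2.48 Å long (0.19). The climb comes out as a barrier of 17.2 kcal/mol in electronic energy above the complex of the two partners at B3LYP-D3(BJ)/def2-SVP in the gas phase. Checked by a second method, the climb stands as a barrier of 24.2 kcal/mol in electronic energy above the complex of the two partners at ωB97M-V/def2-TZVP//B3LYP-D3(BJ)/def2-SVP in the gas phase.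

Where do O3-C6 and C9-C2 stand near the close of the stretch? 98% into the stretch of the path in which the bonds change, the electronic energy at B3LYP-D3(BJ)/def2-SVP in the gas phase stands at 20.8 kcal/mol below the complex of the two partners; C9-C2 is 1.55 Å long (bond order 0.99), O3-C6 is 1.63 Å long (0.81). At 98% of that stretch the path is not yet at its end: the energy there lies 8.8 kcal/mol above the minimum at the product end of the path. The step has a reaction energy in electronic energy between the minima at the two ends of the path at B3LYP-D3(BJ)/def2-SVP in the gas phase that comes to -29.6 kcal/mol. Endo and exo go by the alkene's methyl group here, and not by its aryl group. A basis as small as def2-SVP describes oxidised sulfur poorly. B3LYP-D3(BJ)/def2-SVP puts this step's reaction energy too low: on the same geometries ωB97M-V/def2-TZVP gives -26.2 kcal/mol.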